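`C=C(C)[C:2]([OH:3])=[CH2:1].O=[C:4]=[NH:7]`

Six atoms make up the ring in which the bonds of this reaction change: C1, C2, O3, H3, N7 and C4. Four of them come from the enol `C=C(C)[C:2]([OH:3])=[CH2:1]`, where the methylene carbon C1 is doubly bonded to C2, C2 carries the hydroxyl oxygen O3, and O3 holds H3. The remaining two, C4 and N7, are the carbon and the nitrogen of `O=[C:4]=[NH:7]`, joined by a double bond as drawn. The product is the keto amide `C=C(C)[C:2](=[O:3])[CH2:1][C:4](=O)[NH2:7]`. A comparison of the drawn structures gives the list of changes. C1-C4 forms and links the two molecules. N7-H3 forms, and O3-H3 breaks, so H3 passes from oxygen to nitrogen. C1-C2 drops to a single bond, C2-O3 rises to a double bond, and C4-N7 drops to a single bond. The isopropenyl group on C2 and the carbonyl oxygen on C4 are drawn alike on both sides.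

Three questions are open. Where on the path does the transition state lie? How high is the barrier? Does the hydrogen leave oxygen and arrive at nitrogen in one motion, or in two?

Two conventions are needed for the walk along the path. For the bonds, the bond orders are of Wiberg's kind, in the IAO basis and the charges are IAO charges. For the energies, what follows is electronic energy at B3LYP-D3(BJ)/def2-SVP in the gas phase wherever nothing else is named, with each barrier counted from the complex of the two partners.

The walk starts near the reactant end, and the quantities to look at there are the distance across the open side of the ring, from C1 to C4, and the position of H3 between its two heteroatoms. The calculation finds that 25% into the stretch of the path in which the bonds change, the electronic energy at B3LYP-D3(BJ)/def2-SVP in the gas phase stands at 10.3 kcal/mol above the complex of the two partners; C1-C4 is 2.32 Å long (bond order 0.17), N7-H3 is 1.69 Å long (0.15), O3-H3 is 0.99 Å long (0.71).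

The next matter is the position of the saddle point. In the computed path, the transition state lies at 46% of the stretch of the path in which the bonds change. The height of this point is a barrier in electronic energy above the complex of the two partners at B3LYP-D3(BJ)/def2-SVP in the gas phase that comes to 12.1 kcal/mol. A single-point energy on the same geometry yields a barrier in electronic energy above the complex of the two partners at ωB97M-V/def2-TZVP//B3LYP-D3(BJ)/def2-SVP in the gas phase that comes to 17.4 kcal/mol.

Beyond the saddle point, the thing to look at is again H3: which of its two neighbours now holds it, and what length the carbon-carbon contact has. On the product side, 76% into the stretch of the path in which the bonds change, the electronic energy at B3LYP-D3(BJ)/def2-SVP in the gas phase stands at 6.9 kcal/mol below the complex of the two partners; C1-C4 is 1.85 Å long (bond order 0.71), N7-H3 is 1.05 Å long (0.74), O3-H3 is 1.51 Å long (0.16).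

There remains the question of the hydrogen transfer itself, whether one of its two bond changes waits for the other. According to the computed bond orders, along the path N7-H3 and O3-H3 change together.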